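In `[CH:5]#[N+:3][CH2-:7].C[C:4](C)=[CH:9]CC#N>>C[C:4]1(C)[CH2:7][N:3]=[CH:5][C@H:9]1CC#N`, two methyl groups sit on C4, while C9 carries one hydrogen and a methylene group bearing the cyano group. C5 carries one hydrogen and is triply bonded to N3, which bears the formal positive charge. C7 is a methylene end with the formal negative charge. The new bonds are C5-C9 and C7-C4, C9-C4 drops to a single bond, and N3-C5 drops to a double bond. The product is drawn with a five-membered ring. The step drawn here, read from left to right, is a 1,3-dipolar cycloaddition of a nitrile ylide to an alkene.

The forecaster reasoned that an ylide bearing no delocalizing group on either end should be especially reactive. The forecaster inferred that barriers with simple alkenes should be intrinsically low. The forecaster argued that an electron-rich alkene bearing only alkyl groups should be a poor match for a dipole reacting through its occupied orbital. The cyano group on the side chain was expected to do little for the double bond. The forecaster argued that joining C7 to the fully substituted C4 should also work against the orbital match. The forecaster concluded that the barrier should therefore be clearly positive. The forecaster reasoned that two new carbon-carbon sigma bonds and a carbon-nitrogen double bond should replace one carbon-carbon pi bond and the weakly held ylide pi system. The reaction energy should therefore be strongly negative. Loss of alkene substitution and the new quaternary centre at C4 were expected to trim it a little.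

The setting, unless another is named: electronic energy, ωB97M-V/def2-TZVP//B3LYP-D3(BJ)/def2-SVP, the gas phase, with a barrier measured from the separated molecules. The calculation gives a 9.1 kcal/mol barrier at ωB97M-V/def2-TZVP//B3LYP-D3(BJ)/def2-SVP in the gas phase, in electronic energy, above the separated molecules. The blind forecast of 13.0 kcal/mol for the barrier in electronic energy above the separated molecules at ωB97M-V/def2-TZVP//B3LYP-D3(BJ)/def2-SVP in the gas phase proved 3.9 kcal/mol too high.

Zero-point energy brings a 10.7 kcal/mol barrier at ωB97M-V/def2-TZVP//B3LYP-D3(BJ)/def2-SVP in the gas phase, in electronic energy with zero-point energy, above the separated molecules. Enthalpy comes next, with a 9.9 kcal/mol barrier at ωB97M-V/def2-TZVP//B3LYP-D3(BJ)/def2-SVP in the gas phase, in enthalpy, above the separated molecules. Free energy brings a 23.6 kcal/mol barrier at ωB97M-V/def2-TZVP//B3LYP-D3(BJ)/def2-SVP in the gas phase, in free energy (harmonic, 1 atm), above the separated molecules. The treatment of low modes after Grimme leaves a 23.5 kcal/mol barrier at ωB97M-V/def2-TZVP//B3LYP-D3(BJ)/def2-SVP in the gas phase, in free energy (low modes after Grimme, 1 atm), above the separated molecules. For dissolved species, the standard state of a free energy is a concentration of a mole per litre of each species. That standard state brings a 21.7 kcal/mol barrier at ωB97M-V/def2-TZVP//B3LYP-D3(BJ)/def2-SVP in the gas phase, in free energy (harmonic, 1 M), above the separated molecules. Its counterpart with low modes after Grimme is a 21.6 kcal/mol barrier at ωB97M-V/def2-TZVP//B3LYP-D3(BJ)/def2-SVP in the gas phase, in free energy (low modes after Grimme, 1 M), above the separated molecules.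

The zero of the count can also move from the separated molecules to the complex of the two partners. From that complex, the calculation shows a 15.3 kcal/mol barrier at ωB97M-V/def2-TZVP//B3LYP-D3(BJ)/def2-SVP in the gas phase, in electronic energy, above the complex of the two partners. The same saddle point also carries an 18.3 kcal/mol barrier at ωB97M-V/def2-TZVP//B3LYP-D3(BJ)/def2-SVP in the gas phase, in free energy (low modes after Grimme, 1 atm), above the complex of the two partners. Counted from the complex of the two partners the barrier in electronic energy at B3LYP-D3(BJ)/def2-SVP in the gas phase is 6.8 kcal/mol higher than counted from the separated molecules. One caution: in a basis of this size each partner borrows the other's basis functions once the two are close, which lowers the complex and the transition state by a few kcal/mol against the separated molecules (basis-set superposition).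

Where the step leads is the last question. The path shows a -60.9 kcal/mol reaction energy at B3LYP-D3(BJ)/def2-SVP in the gas phase, in electronic energy, between the minima at the two ends of the path. The step has a -68.1 kcal/mol reaction energy at ωB97M-V/def2-TZVP//B3LYP-D3(BJ)/def2-SVP in the gas phase, in electronic energy, between the minima at the two ends of the path. The calculation yields a -74.3 kcal/mol reaction energy at ωB97M-V/def2-TZVP//B3LYP-D3(BJ)/def2-SVP in the gas phase, in electronic energy, between the separate, relaxed molecules of the two sides. The blind forecast of -58.0 kcal/mol for the reaction energy in electronic energy between the separate, relaxed molecules of the two sides at ωB97M-V/def2-TZVP//B3LYP-D3(BJ)/def2-SVP in the gas phase proved 16.3 kcal/mol too high.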